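How far along its path does the saddle point of this step lie, and where does that place the step among the others of its class?

Begin at the reactant end of the path, before any bond has started to change, where two separate molecules stand as drawn in the reaction `C/[N:1]=[N+:5](\C)[N-:9]C(=O)CC#N.[CH:8]#[CH:7]>>C[N:1]1[N:5](C)[N:9](C(=O)CC#N)[CH:7]=[CH:8]1`.

The step drawn here, read from left to right, is a 1,3-dipolar cycloaddition of an azimine to an alkyne.

The azimine is an open chain of three nitrogen atoms, N1, N5 and N9. N1 is a chain end: it carries a methyl group and is drawn with a double bond to N5. N5 is the middle nitrogen: it carries another methyl group and the formal positive charge. N9 is the other chain end: it carries the formal negative charge and is drawn with a single bond to N5. The substituent on N9 is an acyl group, whose carbonyl carbon is bonded directly to N9. That carbonyl carbon is joined to a methylene group, and the methylene group bears the cyano group.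

The alkyne is the plain parent molecule. C7 and C8 are joined by a triple bond, and each carries one hydrogen atom and no other substituent.

Now the changes, read from the two sides of the arrow. The two chain ends are the atoms that bond to the alkyne carbons. N1-C8 forms, joining the methyl-bearing end of the chain to one alkyne carbon. N9-C7 forms, joining the acyl-bearing end to the other alkyne carbon. These two new bonds close a five-membered ring made of the three nitrogen atoms and the two carbon atoms. N1-N5 drops to a single bond, and C8-C7 drops to a double bond. N5-N9 is drawn as a single bond on both sides of the arrow. The product as drawn carries no formal charges. Each ring nitrogen keeps its substituent: a methyl group on N1, a methyl group on N5, and the acyl group on N9. C7 and C8 each keep their hydrogen atom.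

The quantity to trace along the path is the progress of the two forming bonds, N1-C8 and N9-C7.

How far a bond has come means the share that it has made of its change in Wiberg bond order between the path's two ends; energies are electronic, at B3LYP-D3(BJ)/def2-SVP, in the gas phase, counted from the complex of the two partners.

The barrier comes to 12.7 kcal/mol, the reaction energy to -52.4 kcal/mol.

The saddle point has N1-C8 at 2.09 Å (bond order 0.37) and N9-C7 at 2.18 Å (bond order 0.30).

31%: so far, on the mean, the two forming bonds have come at the saddle point; over 158 steps of the class, computed alike, the median is 30%, and the middle eight tenths run from 28% to 32%: this step lies at the upper edge of that span, within a point of its end.

These steps split at their median reaction energy, -51.5 kcal/mol: the more downhill half has its saddle points at a median of 29%, the other half at 30%: within a point of each other: in this class the two halves do not part; this step is of the more downhill half.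

Its class beside two others computed alike, in the order of their median reaction energies; each gives that median and the median of how far the bonds have come at the saddle points: this step's own class, 158 steps: -51.5 kcal/mol, 30%; 195 steps of the kind a rearrangement of an isocyanide to a nitrile: -19.3 kcal/mol, 61%; 333 steps of the kind a cheletropic loss of carbon monoxide from a cyclic ketone to a diene: +28.4 kcal/mol, 58%.

Eight of ten or more of the steps of this step's class keep within 2 points of its median; allow for as much on a next step of the class.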